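`C[C@@]1(C(F)(F)F)C[C@:8]2(C)[N:1]=[CH:4][C@H:6]1[N:9]=[N:5]2`

Find the bonds C8-N5 and N9-C6 in this reaction: `C[C@@]1(C(F)(F)F)C[C@:8]2(C)[N:1]=[CH:4][C@H:6]1[N:9]=[N:5]2>>C[C@@]1(C(F)(F)F)C[C:8](C)=[N:1][CH:4]=[CH:6]1.[N:9]#[N:5]`. The step drawn here, read from left to right, is a retro-Diels-Alder loss of dinitrogen from the bicyclic adduct of an azine and an alkene.

What do you have on the left? One molecule, `C[C@@:8]12C[C@@](C)(C(F)(F)F)[C@@H:6]([CH:4]=[N:1]1)[N:9]=[N:5]2`, with two bridgehead carbons, C8 and C6, joined by three bridges of two atoms each. One bridge is the nitrogen pair N5 and N9, linked by a double bond. The second is N1 and C4, also linked by a double bond. The third is a methylene carbon on the side of C8 and a quaternary carbon on the side of C6.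

What sits at the reacting atoms? C8 carries a methyl group, and its other three bonds go to N1, N5 and the methylene carbon. C6 carries one hydrogen, and its other three bonds go to C4, N9 and the quaternary carbon. C4 carries one hydrogen. N1, N5 and N9 carry no substituent at all. The quaternary carbon bears a methyl group and a trifluoromethyl group, and none of its four bonds changes in this step.

So which bonds change? Six of them. Two bonds break, C8-N5 and N9-C6, and these are the two links that tie the nitrogen bridge to the bridgeheads. No bond forms between atoms that were apart on the left: the other four changes are changes of order between atoms already joined. N5-N9 rises to a triple bond. C8-N1 rises to a double bond. C6-C4 rises to a double bond. C4-N1 drops to a single bond.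

And what stands on the right? Two molecules, `C[C:8]1=[N:1][CH:4]=[CH:6][C@](C)(C(F)(F)F)C1` and dinitrogen, `N#N`. What is new in the larger one? The bicycle has become one ring of six atoms, and that ring holds a double bond, a single bond and a double bond in a row from C8 through N1 and C4 to C6.

Counted from the reactant at its lowest located minimum; in this class one molecule passes through the saddle point; all at B3LYP-D3(BJ)/def2-SVP, geometries and harmonic frequencies too, as an ideal gas at 298.15 K and 1 atm. Added here are the changes in zero-point energy and thermal enthalpy and the entropy term, which is minus the temperature times the change in entropy. The barrier goes from 7.1 kcal/mol in electronic energy to 4.9 kcal/mol in free energy: by -2.2 kcal/mol. One molecule keeps its translation and nearly all its rotation: the entropy term alone comes to -0.6 kcal/mol. In the 214 reactions counted for this class the median correction is -2.2 kcal/mol, four in five from -2.4 kcal/mol to -1.9 kcal/mol; here it lies inside that range. For a further reaction of the class: its electronic barrier less 2.2 kcal/mol, margin 0.3 kcal/mol: enough in at least four of five counted reactions. 7.1 kcal/mol less 2.2 kcal/mol leaves 4.9 kcal/mol; computed: 4.9 kcal/mol; the gap, 0.0 kcal/mol, lies inside the margin.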